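The reactant `C[C:5](=[CH2:3])[O:4][CH2:2]/[CH:1]=[CH:8]/c1ccncc1` is an allyl vinyl ether as drawn. O4 joins the allylic methylene C2 to the enol carbon C5, which bears a methyl group and the terminal methylene C3. On the allyl side, C2 is bonded to C1, and C1 is doubly bonded to C8, which carries a pyridyl ring attached at the position opposite the ring nitrogen. The two ends of this chain of six atoms are C3 and C8.

The product `C[C:5]([CH2:3][C@@H:8](c1ccncc1)[CH:1]=[CH2:2])=[O:4]` tells which bonds must change. C3-C8 forms, and O4-C2 breaks. C5-O4 rises to a double bond, giving a methyl ketone, while C3-C5 drops to a single bond. On the other side C2-C1 rises to a double bond, giving a terminal vinyl group, and C1-C8 drops to a single bond. C8 becomes a stereocentre that holds the pyridyl ring, the vinyl group and the methylene C3. At the saddle point located in the calculation the reacting atoms form a ring of six atoms in a boat shape.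

The saddle point and the minima on both sides were optimised at B3LYP-D3(BJ)/def2-SVP in the gas phase; each of the other levels enters as a single point on those geometries. What is open is a matter of numbers. How high is the barrier at the level of the geometries? What does each other level give for the barrier and for the reaction energy, and which way does each shift point? A convention comes before any energy: unless something else is named, an energy here is an electronic energy at B3LYP-D3(BJ)/def2-SVP in the gas phase, and a barrier is counted from the reactant at its lowest located minimum.

For the climb from the reactant, the optimisation level yields a 29.9 kcal/mol barrier in electronic energy above the reactant at its lowest located minimum at B3LYP-D3(BJ)/def2-SVP in the gas phase. The two sides of the step are separated by a reaction energy in electronic energy between the separate, relaxed molecules of the two sides at B3LYP-D3(BJ)/def2-SVP in the gas phase that comes to -13.7 kcal/mol.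

With the basis set kept, the next level returns a 33.8 kcal/mol barrier in electronic energy above the reactant at its lowest located minimum at PBE0-D3(BJ)/def2-SVP//B3LYP-D3(BJ)/def2-SVP in the gas phase. As for the shift, going from B3LYP-D3(BJ)/def2-SVP to PBE0-D3(BJ)/def2-SVP//B3LYP-D3(BJ)/def2-SVP, in electronic energy in the gas phase, raises the barrier, counted from the reactant at its lowest located minimum, by 3.9 kcal/mol. The accompanying value for the whole step is a reaction energy in electronic energy between the separate, relaxed molecules of the two sides at PBE0-D3(BJ)/def2-SVP//B3LYP-D3(BJ)/def2-SVP in the gas phase that comes to -14.7 kcal/mol.

Two further levels share one functional and differ in basis set. One of them has a 34.4 kcal/mol barrier in electronic energy above the reactant at its lowest located minimum at ωB97X-D/6-311+G(d,p)//B3LYP-D3(BJ)/def2-SVP in the gas phase. Here going from B3LYP-D3(BJ)/def2-SVP to ωB97X-D/6-311+G(d,p)//B3LYP-D3(BJ)/def2-SVP, in electronic energy in the gas phase, raises the barrier, counted from the reactant at its lowest located minimum, by 4.5 kcal/mol. Beside it stands a reaction energy in electronic energy between the separate, relaxed molecules of the two sides at ωB97X-D/6-311+G(d,p)//B3LYP-D3(BJ)/def2-SVP in the gas phase that comes to -18.3 kcal/mol.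

The other of the pair has a 35.8 kcal/mol barrier in electronic energy above the reactant at its lowest located minimum at ωB97X-D/def2-TZVP//B3LYP-D3(BJ)/def2-SVP in the gas phase. For the step as a whole it has a reaction energy in electronic energy between the separate, relaxed molecules of the two sides at ωB97X-D/def2-TZVP//B3LYP-D3(BJ)/def2-SVP in the gas phase that comes to -16.6 kcal/mol. Against the level of the geometries, going from B3LYP-D3(BJ)/def2-SVP to ωB97X-D/def2-TZVP//B3LYP-D3(BJ)/def2-SVP, in electronic energy in the gas phase, raises the barrier, counted from the reactant at its lowest located minimum, by 5.9 kcal/mol.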